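Two molecules, `CC[C:6]#[N+:9][CH2-:3]` and `COc1ccc([C:8]#[CH:2])cc1`, are the common start of two rival paths, and what differs between the paths is which end of one molecule meets which end of the other. On one side a chain of three atoms reacts: C6 carries the ethyl group and is triply bonded to N9, which bears a formal positive charge, and N9 is joined to C3, a methylene end with a formal negative charge. On the other side the reacting atoms are the two carbons of the triple bond: C8 carries the methoxyphenyl group and C2 carries a hydrogen. C6 and C8 are the substituted carbons, C3 and C2 the unsubstituted ones.

The substituted carbon at substituted carbon path is drawn as `CC[C:6]#[N+:9][CH2-:3].COc1ccc([C:8]#[CH:2])cc1>>CC[C:6]1=[N:9][CH2:3][CH:2]=[C:8]1c1ccc(OC)cc1`: C6-C8 forms and C3-C2 forms in the same step. The substituted carbon at unsubstituted carbon path is drawn as `CC[C:6]#[N+:9][CH2-:3].COc1ccc([C:8]#[CH:2])cc1>>CC[C:6]1=[N:9][CH2:3][C:8](c2ccc(OC)cc2)=[CH:2]1`: here C6-C2 forms and C3-C8 forms in the same step. Two bonds form on each path, and in each the triple bond C8-C2 of the alkyne becomes a double bond, as does the triple bond C6-N9. Each product has a five-membered ring. Read round the ring, the atoms run C6, N9, C3, C2, C8 in `CC[C:6]1=[N:9][CH2:3][CH:2]=[C:8]1c1ccc(OC)cc1` and C6, N9, C3, C8, C2 in `CC[C:6]1=[N:9][CH2:3][C:8](c2ccc(OC)cc2)=[CH:2]1`.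

How high is the barrier on each path? Do the two barriers lie far enough apart to name one path? How far has each path come at its transition state, and in what do the two transition states differ? How do the two products compare in energy?

Throughout, the level is ωB97M-V/def2-TZVP//B3LYP-D3(BJ)/def2-SVP in the gas phase, the energies are given in electronic energy and a barrier is counted from the separated molecules, unless something else is named. For the description of the transition states, the charges are IAO charges and the bond orders are of Wiberg's kind, in the IAO basis, at B3LYP-D3(BJ)/def2-SVP.

How far along is each path at its saddle point? In the calculation, the transition state is early in both paths. The optimised structures add that the two paths are about the same in the mean share of their change in bond order that the two forming bonds have made, the charge on C6 and the synchronicity, all at the transition state.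

How high, then, are the two barriers? Side by side, the barrier in electronic energy above the separated molecules at ωB97M-V/def2-TZVP//B3LYP-D3(BJ)/def2-SVP in the gas phase on the substituted carbon at substituted carbon path, 7.9 kcal/mol, and that on the substituted carbon at unsubstituted carbon path, 8.8 kcal/mol, are about the same. Expressed as a gap, the barrier in electronic energy above the separated molecules at ωB97M-V/def2-TZVP//B3LYP-D3(BJ)/def2-SVP in the gas phase of the substituted carbon at unsubstituted carbon path and that of the substituted carbon at substituted carbon path lie 0.9 kcal/mol apart, which counts as about the same. Does this gap pick out one path? The substituted carbon at substituted carbon path and the substituted carbon at unsubstituted carbon path lie too close to name a winner.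

What distinguishes the two transition states, then? One place to look is C3, the methylene end, which forms a new bond on both paths: the charge on C3 at the transition state of the substituted carbon at substituted carbon path, -0.27 e, is more negative than that at the transition state of the substituted carbon at unsubstituted carbon path, -0.24 e. Turning to the two carbons of the triple bond, C8 and then C2, the calculation places a charge of -0.06 e on C8 at the transition state of the substituted carbon at substituted carbon path and a charge of -0.25 e on C2. The same two atoms in the rival path carry a charge of -0.07 e on C8 at the transition state of the substituted carbon at unsubstituted carbon path and a charge of -0.23 e on C2.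

The two rings differ in where the methoxyphenyl group stands, on the carbon bonded to C6 in one product and on the carbon bonded to C3 in the other. How do the two reaction energies compare? The reaction energy in electronic energy between the separate, relaxed molecules of the two sides at ωB97M-V/def2-TZVP//B3LYP-D3(BJ)/def2-SVP in the gas phase on the substituted carbon at unsubstituted carbon path, -97.2 kcal/mol, is lower than that on the substituted carbon at substituted carbon path, -95.5 kcal/mol.

A second pair of barriers stands beside the first: the barrier in electronic energy above the separated molecules at B3LYP-D3(BJ)/def2-SVP in the gas phase on the substituted carbon at substituted carbon path, 5.2 kcal/mol, and that on the substituted carbon at unsubstituted carbon path, 5.7 kcal/mol, are about the same.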